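`C[C:3]#[N+:6][CH2-:9].C1C[C:5](=[O:1])C1`

The bonds C3-C5 and C9-O1 have to be made in `C[C:3]#[N+:6][CH2-:9].C1C[C:5](=[O:1])C1>>C[C:3]1=[N:6][CH2:9][O:1][C:5]12CCC2`. As drawn, from left to right, this step is a 1,3-dipolar cycloaddition of a nitrile ylide to a carbonyl group. The left side holds two molecules. The nitrile ylide `[CH2-:9][N+:6]#[C:3]C` is an open chain: C3 bears a methyl group and is triple-bonded to N6, which carries a formal positive charge, and N6 is bonded to C9, a methylene end with a formal negative charge. The ketone `[O:1]=[C:5]1CCC1` is cyclobutanone: C5 is its carbonyl carbon, double-bonded to O1 and flanked by two methylene groups of the four-membered ring. The right side holds one neutral molecule, `C[C:3]1=[N:6][CH2:9][O:1][C:5]12CCC2`. The new bond C3-C5 joins the methyl-bearing carbon to the carbonyl carbon, and the new bond C9-O1 joins the methylene end to the carbonyl oxygen. No link between atoms is gone: C5-O1 drops to a single bond, and the triple bond between C3 and N6 becomes a double bond. The new five-membered ring runs C3, N6, C9, O1, C5, and C5 is a spiro centre shared with the four-membered ring. Both levels are run on one set of geometries, from B3LYP-D3(BJ)/def2-SVP; each reaction energy is taken between the separate, relaxed molecules of the two sides; the energies are electronic, in the gas phase. This step's reaction energy is -47.4 kcal/mol at B3LYP/def2-SVP and -54.3 kcal/mol at B3LYP-D3(BJ)/def2-SVP; that is a shift of -6.9 kcal/mol. In this class, with 51 steps counted, the shift has its median at -7.0 kcal/mol; -8.4 kcal/mol to -4.8 kcal/mol holds eight of ten; this step is among those counted and lies inside that span. As to a further step of the class, the estimate of the reaction energy at B3LYP-D3(BJ)/def2-SVP is the value at B3LYP/def2-SVP less 7.0 kcal/mol, allowing 2.2 kcal/mol, as far as that span reaches from the median; the margin is on the shift between the two levels alone, not on how accurate either level is. On this step: -47.4 kcal/mol less 7.0 kcal/mol gives -54.4 kcal/mol; the value computed at B3LYP-D3(BJ)/def2-SVP is -54.3 kcal/mol, 0.1 kcal/mol away, inside the margin.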